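`CC(=O)[N-:6][N+:8](C)=[CH2:1].C[CH:5]=[CH2:3]`

An acetyl group sits on N6 and a methyl group on N8, and C1 is a methylene end; on the alkene, a methyl group sits on C5, and C3 is a methylene end: `CC(=O)[N-:6][N+:8](C)=[CH2:1].C[CH:5]=[CH2:3]>>CC(=O)[N:6]1[N:8](C)[CH2:1][C@@H:5](C)[CH2:3]1`.

The step drawn here, read from left to right, is a 1,3-dipolar cycloaddition of an azomethine imine to an alkene.

What stands on the left of the arrow? Two molecules. One of them, `CC(=O)[N-:6][N+:8](C)=[CH2:1]`, carries a formal negative charge on N6 and a formal positive charge on N8, and its C1-N8 bond is drawn double. The other, `C[CH:5]=[CH2:3]`, is propene, with the double bond C5-C3.

What stands on the right? One molecule, `CC(=O)[N:6]1[N:8](C)[CH2:1][C@@H:5](C)[CH2:3]1`. Its ring has five members, two of them adjacent nitrogens, and it carries no formal charge.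

Which bonds are new? C1 and N6 are the two ends of the dipole, with N8 between them. C1-C5 forms at the alkene carbon with the methyl group, and N6-C3 forms at the alkene's methylene end.

Which bonds are gone? Two double bonds are gone: C1-N8 drops to a single bond, and C5-C3 drops to a single bond.

What is new at the reacting atoms? C5 is a stereocentre in the product, and the drawing gives it one configuration. C1 and C3 are ring methylenes there.

A single level serves throughout, B3LYP-D3(BJ)/def2-SVP in the gas phase, for geometries and harmonic frequencies too; the class is one in which two molecules become one; both reaction energies are taken between the separate, relaxed molecules of the two sides, the reactant side's energy being taken off the product side's. The correction of this step is +5.1 kcal/mol: its reaction energy is -47.2 kcal/mol in electronic energy and -42.1 kcal/mol with zero-point energy. The correction is a change in zero-point energy, the energy that every vibration keeps even at absolute zero: two molecules end as one, so free motion has turned into further vibrations, and the product side holds more zero-point energy. Across all classes, over 22,029 computed steps in which two molecules become one (none larger than 28 non-hydrogen atoms), the median of the corrections is +4.5 kcal/mol and four in five fall between +3.4 kcal/mol and +5.6 kcal/mol; without a class to go by, the estimate is the electronic reaction energy plus 4.5 kcal/mol, give or take 1.1 kcal/mol. That margin comes from the classes counted, most of them cycloadditions, and holds less often outside them. In this class by itself 238 steps are counted: a median correction of +4.7 kcal/mol, with four in five from +4.3 kcal/mol to +5.1 kcal/mol; this step's own correction lies at the upper end of that range. To estimate the reaction energy with zero-point energy of a further step of this class, add 4.7 kcal/mol to its electronic reaction energy and allow 0.4 kcal/mol, as far as that range reaches from the median; both margins are on the correction between the two kinds of energy, neither on the level's own error. Here the rule by the count of molecules yields -42.7 kcal/mol and the calculation -42.1 kcal/mol: a gap of 0.6 kcal/mol, inside that rule's margin of 1.1 kcal/mol. The class's rule, worked likewise: -47.2 kcal/mol plus 4.7 kcal/mol gives -42.5 kcal/mol, 0.4 kcal/mol from the computed -42.1 kcal/mol, inside the class's margin of 0.4 kcal/mol; the nearer estimate is the class's.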